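The step is drawn as `C/[C:9](c1ccc(Br)cc1)=[S+:4]\[O-:2].FC(F)(F)[C:6]#[CH:5]>>C[C@:9]1(c2ccc(Br)cc2)[S:4][O:2][CH:5]=[C:6]1C(F)(F)F`. In `C/[C:9](=[S+:4]\[O-:2])c1ccc(Br)cc1`, the atom C9 carries a methyl group and a para-bromophenyl ring, and a double bond joins it to S4. S4 bears a formal positive charge and is bonded to O2, which bears a formal negative charge, so the chain C9, S4, O2 has a carbon at one end and an oxygen at the other. In `[CH:5]#[C:6]C(F)(F)F`, a triple bond joins C6 to C5. C6 carries the trifluoromethyl group, and C5 carries a single hydrogen. In the product, `C[C@:9]1(c2ccc(Br)cc2)[S:4][O:2][CH:5]=[C:6]1C(F)(F)F`, the two ends of the chain are bonded to the two alkyne carbons: C9 to C6, and O2 to C5. C9 there carries four substituents: the methyl group, the aryl ring, S4 and C6. C5 keeps its hydrogen, and C6 keeps its trifluoromethyl group. The product as drawn holds a five-membered ring. The ring runs from C9 through S4, O2, C5 and C6 and back to C9. The formal charges on S4 and O2 are gone from the drawing of the product.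

Two bonds form, C9-C6 and O2-C5. C9-S4 drops to a single bond, and C6-C5 drops to a double bond. As drawn, from left to right, this step is a 1,3-dipolar cycloaddition of a sulfine (a thiocarbonyl oxide) to an alkyne.

The path between these structures is followed here through the atoms C9, C6, O2 and C5. Energies are given in electronic energy at B3LYP-D3(BJ)/def2-SVP in the gas phase, unless something else is named, and a barrier is counted from the complex of the two partners. Bond orders are Wiberg bond orders in the IAO basis. What separates C9 from C6 and O2 from C5 on the path? 25% into the stretch of the path in which the bonds change, the electronic energy at B3LYP-D3(BJ)/def2-SVP in the gas phase stands at 14.8 kcal/mol above the complex of the two partners; C9-C6 is 2.52 Å long (bond order 0.14), O2-C5 is 2.14 Å long (0.23). Where does the transition state lie? The transition state comes at 36% of the stretch of the path in which the bonds change. The two forming bonds have made 28% of their change in bond order at the transition state, on average: by that measure (under 40% early, over 60% late) it is early; where it lies on the way, in per cent of the stretch, is another measure. How high is the barrier? The calculation finds a barrier in electronic energy above the complex of the two partners at B3LYP-D3(BJ)/def2-SVP in the gas phase that comes to 16.3 kcal/mol. Beside it stands a barrier in electronic energy above the complex of the two partners at ωB97M-V/def2-TZVP//B3LYP-D3(BJ)/def2-SVP in the gas phase that comes to 23.7 kcal/mol. The path has a single stage.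

What do the same two pairs of atoms show at the next point of the path, with C9 and C6 on one side and O2 and C5 on the other? 50% into the stretch of the path in which the bonds change, the electronic energy at B3LYP-D3(BJ)/def2-SVP in the gas phase stands at 12.9 kcal/mol above the complex of the two partners; C9-C6 is 2.26 Å long (bond order 0.42), O2-C5 is 1.81 Å long (0.60). At 50% of that stretch the path is not yet at its end: the energy there lies 68.0 kcal/mol above the minimum at the product end of the path. The step has a reaction energy of -55.1 kcal/mol in electronic energy between the minima at the two ends of the path at B3LYP-D3(BJ)/def2-SVP in the gas phase. A basis as small as def2-SVP describes oxidised sulfur poorly. This step's reaction energy is better taken from ωB97M-V/def2-TZVP, which on the same geometries gives -48.0 kcal/mol.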